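`N#CC[N:6]=[N+:1]=[N-:4].c1cncc([C:7]#[CH:8])c1`

A methylene group bearing a cyano group sits on N6, and a pyridine ring sits on C7, in the reaction `N#CC[N:6]=[N+:1]=[N-:4].c1cncc([C:7]#[CH:8])c1>>N#CC[n:6]1[n:1][n:4][c:7](-c2cccnc2)[cH:8]1`. The step drawn here, read from left to right, is a 1,3-dipolar cycloaddition of an azide to an alkyne.

What does each molecule bring? The azide is a chain of three nitrogens, N6, N1 and N4, with N1 in the middle. As drawn, N1 carries the formal positive charge and N4, at the free end of the chain, the formal negative charge. N6 is formally neutral and holds the one substituent of the chain, a methylene carbon with the cyano group on it. The alkyne has two carbons joined by a triple bond, C8-C7. C8 is the terminal carbon and bears one hydrogen. C7 is bonded to a carbon of the pyridine ring, and one ring carbon stands between that atom and the ring nitrogen.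

Which ends meet? Two bonds form, and each joins an end of the azide chain to a carbon of the alkyne. N6-C8 is the new bond from the substituted nitrogen to the terminal carbon. N4-C7 is the new bond from the free end of the chain to the carbon that bears the pyridine ring.

What is new in the product? The product holds a new five-membered triazole ring. N6 now bears the methylene group, N1 and C8, while C7 bears the pyridine ring, N4 and C8. C8 keeps its hydrogen and stands between the two substituted ring atoms. The cyano group and the pyridine ring pass into the product as drawn in the reactants.

Counted from the separated molecules: electronic energies, gas phase, geometries from B3LYP-D3(BJ)/def2-SVP throughout. Between B3LYP/def2-SVP and B3LYP-D3(BJ)/def2-SVP this step's barrier moves by -5.5 kcal/mol: from 19.4 kcal/mol to 13.9 kcal/mol. Over 131 steps of the class, computed alike, that change has a median of -6.6 kcal/mol; its middle eight tenths run from -8.0 kcal/mol to -5.2 kcal/mol: this step lies inside that span. In eight of ten or more of these steps the class's median, added to the barrier at B3LYP/def2-SVP, gave the barrier at B3LYP-D3(BJ)/def2-SVP to within 1.4 kcal/mol: on a next step of the class computed alike allow for that much. For this step the sum is 12.8 kcal/mol and the barrier at B3LYP-D3(BJ)/def2-SVP 13.9 kcal/mol: 1.1 kcal/mol apart, within the allowance; taken as it is, the barrier at B3LYP/def2-SVP misses that at B3LYP-D3(BJ)/def2-SVP by 5.5 kcal/mol; this step is itself among the 131 steps counted.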